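Let us start with what stands on the board. The diazo partner `CC[C:9](C)=[N+:8]=[N-:4]` carries a methyl and an ethyl group on C9, and N8 sits between C9 and the terminal N4. The alkene `C[CH:5]=[CH2:7]` has a methyl group on C5, while C7 is a plain methylene end. In `CC[C@:9]1(C)[N:8]=[N:4][C@@H:5](C)[CH2:7]1` we see that C9-C7 forms and N4-C5 forms, so a ring closes. The reacting atoms make a ring of five atoms at the transition state.

How high is the climb? The forecaster reasoned that an alkyl-substituted dipole and an unactivated alkene should make a poor frontier-orbital pair. It reasoned further that the two alkyl groups would raise the dipole's occupied orbital, but that they would also hamper the approach at the carbon end. A barrier of the kind seen for unactivated cycloadditions was therefore expected. For the reaction energy the forecaster argued that two pi bonds should be traded for two sigma bonds, and that the diazo group should give up much energy on becoming a cyclic azo link. It thought the alkyl groups would trim that release slightly.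

Before any energy goes on the board, our convention: what follows is electronic energy at ωB97M-V/def2-TZVP on geometries from B3LYP-D3(BJ)/def2-SVP in the gas phase wherever nothing else is named, with each barrier counted from the separated molecules. For this saddle point we then write down a 12.7 kcal/mol barrier in electronic energy above the separated molecules at ωB97M-V/def2-TZVP//B3LYP-D3(BJ)/def2-SVP in the gas phase. On the height of the climb, the blind forecast of 22.0 kcal/mol for the barrier in electronic energy above the separated molecules at ωB97M-V/def2-TZVP//B3LYP-D3(BJ)/def2-SVP in the gas phase came out 9.3 kcal/mol too high. Across the whole step the calculation finds a reaction energy in electronic energy between the separate, relaxed molecules of the two sides at ωB97M-V/def2-TZVP//B3LYP-D3(BJ)/def2-SVP in the gas phase that comes to -44.5 kcal/mol. The blind forecast of -38.0 kcal/mol for the reaction energy in electronic energy between the separate, relaxed molecules of the two sides at ωB97M-V/def2-TZVP//B3LYP-D3(BJ)/def2-SVP in the gas phase came out 6.5 kcal/mol too high.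

Now we move the starting point of the count. The two partners form a complex on the way in, and from there we get a 15.7 kcal/mol barrier in electronic energy above the complex of the two partners at ωB97M-V/def2-TZVP//B3LYP-D3(BJ)/def2-SVP in the gas phase. At the level of the geometries themselves, counted from the complex of the two partners the barrier in electronic energy at B3LYP-D3(BJ)/def2-SVP in the gas phase is 4.3 kcal/mol higher than counted from the separated molecules. The depth of the complex is no sharp number here: in a double-zeta basis close partners borrow each other's basis functions, and that lowers both the complex and the transition state by a few kcal/mol against the separated molecules.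

Next we keep the geometries and change the level. Side by side, the barrier in electronic energy above the separated molecules in the gas phase, always with the saddle point and the minima on both sides as optimised at B3LYP-D3(BJ)/def2-SVP, comes to 9.4 kcal/mol at B3LYP-D3(BJ)/def2-SVP, 12.5 kcal/mol at ωB97X-D/6-311+G(d,p), 12.3 kcal/mol at ωB97X-D/def2-SVP and 12.7 kcal/mol at ωB97M-V/def2-TZVP. As shifts, set against B3LYP-D3(BJ)/def2-SVP, ωB97X-D/def2-SVP//B3LYP-D3(BJ)/def2-SVP raises the barrier, counted from the separated molecules, by 2.8 kcal/mol, both in electronic energy in the gas phase. With the other basis, set against B3LYP-D3(BJ)/def2-SVP, ωB97X-D/6-311+G(d,p)//B3LYP-D3(BJ)/def2-SVP raises the barrier, counted from the separated molecules, by 3.0 kcal/mol, both in electronic energy in the gas phase.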